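`COc1cc(ccc1OC)-c1cc(c2c(c1)[CH2:3][N:4]([C:6](=[O:2])[CH2:1]C)[CH2:5]CO2)C(=O)OC`

The carbonyl carbon C6 carries O2 and, through C1, an ethyl group, while the ring nitrogen N4 carries the benzylic C3 on one side and C5, on the chain from the ring oxygen, on the other. These neighbours belong to this molecule: `COc1cc(ccc1OC)-c1cc(c2c(c1)[CH2:3][N:4]([C:6](=[O:2])[CH2:1]C)[CH2:5]CO2)C(=O)OC`. The moving part is C6-N4, the bond that joins the propanoyl group to the seven-membered ring. The step is a turn around the carbon-nitrogen bond in a tertiary amide. That ring is fused to a benzene ring bearing a methyl ester and a dimethoxyphenyl group. The source of both energies and geometries is the neural network potential OrbMol v2.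

The forecaster began from the nitrogen feeding its lone pair into the carbonyl, and reasoned that turning C6-N4 broke this donation, leaving lost resonance as the main part of the barrier. The forecaster judged the seven-membered ring flexible enough to let N4 pyramidalise at the saddle point, while tying C3 and C5 together so that they swung as a unit. The ethyl group on C6 was taken to crowd whichever nitrogen substituent sat opposite the oxygen, and the forecaster thought twisting relieved part of that strain, trimming the barrier against a simple acetyl amide. The forecaster also thought the benzylic C3 weakened the donation from nitrogen a little. The two rotamers were judged close in energy, which left the choice of starting minimum with little weight. The forecaster gave the remote ester and dimethoxyaryl groups only a weak role through the ring. At the saddle point, the forecaster looked for the axis to stretch toward a single bond at a pyramidal nitrogen.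

The calculation follows the turn from one rotamer to the other, and the ring stays whole along the path. The side of O2 is held by C5 at the outset and by C3 at the finish. The torsion O2-C6-N4-C5 moves from about 0° through 65° at the top to about 175°. At the top the torsion O2-C6-N4-C3 comes to -63°; it is about -175° at the outset and about 0° at the finish.

What does the turn cost? Gas-phase electronic energy is meant, counted from the first minimum, unless said otherwise. The rotation crosses a saddle point 16.8 kcal/mol above the start in electronic energy and a free energy barrier of 16.4 kcal/mol at 298 K (low modes after Grimme). The path started from one starting conformer. The end minus the start comes to 0.1 kcal/mol in electronic energy, and the two count as level. In free energy at 298 K, end minus start is 0.1 kcal/mol. The potential mimics ωB97M-V in def2-TZVPD.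

The geometry around the axis comes next. At the outset C6-N4 is 1.37 Å, at the top 1.44 Å, at the finish 1.36 Å. At the outset the sum of the three bond angles at N4 is 359°, at the top about 335°, at the finish 360°. At the outset C6-O2 is 1.22 Å, at the top 1.20 Å, at the finish 1.22 Å. C6-C1 comes to 1.50 Å at the top, against 1.51 Å at the outset and 1.52 Å at the finish. At the top both groups on N4 lean toward O2, one on each face of the carbonyl plane. The group joined through C1-C6 turns as well. Just one of the two paths over the top was calculated.

The forecast can now be scored. On the barrier in electronic energy the forecaster said 16.5 kcal/mol, which is 0.3 kcal/mol too low. The forecast of 1.45 Å for the axis at the transition state lay 0.01 Å too long.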